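`FC(F)(F)Oc1cc[c:1]([N:4]=[N+:6]=[N-:7])[n:9]n1>>FC(F)(F)Oc1cc[c:1]2[n:4][n:6][n:7][n:9]2n1`

`c1cn[n:9][c:1]([N:4]=[N+:6]=[N-:7])c1>>c1cn[n:9]2[n:7][n:6][n:4][c:1]2c1`

Each of the two reactions drawn here, read from left to right, is an azide-tetrazole ring closure.

Common to the trifluoromethoxy member and the hydrogen member is a pyridazine, a six-membered ring of four carbon atoms and two adjacent nitrogen atoms, with an azide group on one ring carbon. In both reactions that carbon is C1, and the ring nitrogen bonded to it is N9. The azide chain runs from C1 through N4 and N6 to the terminal atom N7. Ring closure joins the end of this chain to the ring: the N9-N7 bond forms, and no bond breaks as drawn. C1-N4, a single bond in each reactant, gains double-bond character. The new ring runs through C1, N4, N6, N7 and N9. The one group that differs stands on the ring carbon opposite C1. This carbon is bonded to the second ring nitrogen, which is itself bonded to N9, so the group sits neither on a reacting atom nor next to one. There the trifluoromethoxy member carries the trifluoromethoxy group, and the hydrogen member carries hydrogen. Each product is a bicycle, a five-membered tetrazole ring fused to a six-membered ring, and the varied position stays unchanged on the six-membered ring.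

No lower barrier is named where the two lie within 1.0 kcal/mol; both members' barriers are counted from the reactant at its lowest located minimum; the energies at both levels rest on the geometries optimised at B3LYP-D3(BJ)/def2-SVP; electronic energy and the gas phase apply to every barrier here. The trifluoromethoxy member comes to a barrier of 20.0 kcal/mol at B3LYP/def2-SVP, the hydrogen member to one of 18.9 kcal/mol, a gap of 1.1 kcal/mol with the hydrogen member as the lower. The barriers at B3LYP-D3(BJ)/def2-SVP are 19.4 kcal/mol for the trifluoromethoxy member and 18.2 kcal/mol for the hydrogen member; the gap is 1.2 kcal/mol, and the lower barrier is the hydrogen member's. The trifluoromethoxy member's barrier moves by -0.6 kcal/mol from B3LYP/def2-SVP to B3LYP-D3(BJ)/def2-SVP, the hydrogen member's by -0.7 kcal/mol; taken as the hydrogen member's barrier less the trifluoromethoxy member's, the gap is -1.1 kcal/mol at B3LYP/def2-SVP and -1.2 kcal/mol at B3LYP-D3(BJ)/def2-SVP, a move of 0.1 kcal/mol. Taking the counted pairs of the class together, 442 pairs of 386 reactions, a gap moves by 0.1 kcal/mol in the median where a barrier moves by 0.6 kcal/mol (sizes alone), and by 0.1 kcal/mol or less in eight pairs of ten; of the 89 pairs whose gap is called at B3LYP/def2-SVP, the order at B3LYP-D3(BJ)/def2-SVP is the same in 82, the reverse in none and too close to call in 7; the count takes in this pair too. Where a further pair of the class comes in, the estimate of the gap at B3LYP-D3(BJ)/def2-SVP is the gap at B3LYP/def2-SVP, to within 0.1 kcal/mol in eight cases of ten; the barriers themselves move at least twice as far: 0.6 kcal/mol in the median against 0.1 kcal/mol; these numbers leave aside how near either level comes to the truth. With 0.1 kcal/mol, the move of this pair's gap lies within the allowance of 0.1 kcal/mol; and the order stands: the lower barrier is the hydrogen member's at B3LYP/def2-SVP and at B3LYP-D3(BJ)/def2-SVP.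

How often such an estimate holds was counted on some computed cases of the class; for further cases it may hold less often.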